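A: How far can the median of a class stand in for one of its members? I want to try that on a hydrogen shift.

B: Give me the structures before anything else.

A: The reactant is `C1=C[C@H]2N[C@H]2C1`, with labels `C1=C[C@H]2[NH:2][C@H:1]2C1`. It is a bicycle: a five-membered carbon ring that holds one double bond, joined along one edge to a three-membered ring made of two carbons and the nitrogen N2. C1 is one of the two carbons on that joined edge, and it carries H1. N2 carries a hydrogen of its own.

B: And the product?

A: `C1=C[C@H]2[NH2+:2][C-:1]2C1`. The skeleton is as it was. The former H1 now sits on N2, so the nitrogen has two hydrogens and a formal positive charge, while C1 has none and a formal negative charge.

B: Then two bonds change. C1-H1 breaks, and N2-H1 forms. C1 and N2 are already bonded to one another, so what do the reacting atoms make at the saddle point?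

A: A ring of three atoms: C1, N2 and H1. The hydrogen passes from one atom to its direct neighbour.

B: Opposite formal charges on adjacent atoms, reached through a three-atom ring. How high is the climb, and where does the product lie?

A: A convention comes in at this point: energies are given in electronic energy at ωB97M-V/def2-TZVP//B3LYP-D3(BJ)/def2-SVP in the gas phase, unless something else is named, and a barrier is counted from the minimum at the reactant end of the path. For this shift the calculation finds a barrier of 65.2 kcal/mol in electronic energy above the minimum at the reactant end of the path at ωB97M-V/def2-TZVP//B3LYP-D3(BJ)/def2-SVP in the gas phase.

B: And the other end of the path?

A: The charged product comes with a reaction energy of 50.2 kcal/mol in electronic energy between the minima at the two ends of the path at ωB97M-V/def2-TZVP//B3LYP-D3(BJ)/def2-SVP in the gas phase. As for the place of the saddle point along the path, the transition state is central.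

B: Now the class. What joins its members, and over how many reactions are its numbers counted?

A: I can state both in turn.

The members of the class share this much: N2-H1 forms, and C1-H1 breaks, from one reactant molecule, in the data set of Grambow, Pattanaik and Green, computed anew at B3LYP-D3(BJ)/def2-SVP. Nothing else is shared by rule. The numbers of the class are counted over 52 of the reactions of this class from the data set of Grambow, Pattanaik and Green that we have computed anew, drawn by lot, each with a path of our own that joins its two ends.

B: What is the anchor, then?

A: The card has a median barrier of the class of 69.9 kcal/mol in electronic energy above the minimum at the reactant end of the path. Toward the upper end of the spread stands a 90th-percentile barrier of the class of 83.9 kcal/mol.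

B: That is a number of the class. What does the card say for our reaction when our reaction is kept out of the count?

A: Here the class card's estimate of 70.0 kcal/mol for the barrier in electronic energy above the minimum at the reactant end of the path at ωB97M-V/def2-TZVP//B3LYP-D3(BJ)/def2-SVP in the gas phase, made without this reaction, came out 4.8 kcal/mol too high.

B: How good is such an estimate over the counted reactions?

A: Tested on itself, the card shows a mean absolute error of 6.9 kcal/mol for the card's own estimate of the barrier in electronic energy (the median of the other members), each member left out in turn. On the closeness of single estimates, for 13% of the members the left-out estimate lies within two kcal/mol of the calculated barrier.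

B: Do the lengths at the saddle point spread as the barriers do? Take the forming bond.

A: The class runs from a 10th-percentile N2-H1 length of 1.15 Å at the transition states of the class to a 90th-percentile N2-H1 length of 1.27 Å. For the breaking bond it has a median C1-H1 length of 1.39 Å.

B: And the estimates for our case?

A: For the bond to nitrogen, the class card's estimate of 1.18 Å for N2-H1 at the transition state, made without this reaction, came out 0.01 Å too short. For the bond to carbon, the class card's estimate of 1.39 Å for C1-H1 at the transition state, made without this reaction, came out 0.02 Å too long.

B: Which leaves the geometry of our own saddle point.

A: The optimised structure has lengths of 1.19 Å for N2-H1 and 1.37 Å for C1-H1 at the transition state.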